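For the bonds to be made and broken, named by atom label, start from the reaction as drawn: `[F:6][C:1][F:8].CC(C)(Cl)[C:5]#[CH:7]>>CC(C)(Cl)[C:5]1=[CH:7][C@@:1]1([F:6])[F:8]`. The step drawn here, read from left to right, is an addition of a singlet carbene to an alkyne (a cyclopropene forms). The bonds to make are C1-C7 and C1-C5, and no bond is drawn as breaking. The carbene `[F:6][C:1][F:8]` is a single carbon, C1, bearing two fluorine atoms, F6 and F8. The alkyne `[CH:7]#[C:5]C(C)(C)Cl` has its triple bond between C5 and C7. C7 is the terminal carbon and bears one hydrogen, while C5 bears a saturated carbon with a chlorine and two methyl groups on it. Both new bonds end at C1, which joins the two carbons of the triple bond. The product `CC(C)(Cl)[C:5]1=[CH:7][C:1]1([F:6])[F:8]` has a new three-membered ring of C1, C5 and C7, in which C7-C5 is a double bond and C1 bears F6 and F8 beside its two ring bonds. One level throughout, B3LYP-D3(BJ)/def2-SVP, gas phase, geometries and harmonic frequencies included; in this class two molecules meet at the saddle point; each barrier is taken from the separated molecules. No vibration is ever at rest; what all of them keep at absolute zero is the zero-point energy, and its change enters the barrier. The electronic barrier of this step, 5.6 kcal/mol, becomes 6.2 kcal/mol with zero-point energy: the correction amounts to +0.6 kcal/mol. Counted over 94 of the class's steps, the correction has a median of +0.8 kcal/mol; the middle four fifths reach from +0.6 kcal/mol to +0.9 kcal/mol; the step told here lies at the lower end of that range. An estimate for a further step of the class: its electronic barrier and 0.8 kcal/mol on top, give or take 0.2 kcal/mol; at least four counted steps in five bear that out. Here: 6.4 kcal/mol by the sum, 6.2 kcal/mol by the calculation: 0.2 kcal/mol apart, inside the margin.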